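Start with the drawing: `N#CC[C@H:2]1[CH:4]=[CH:6][C:5]1=O>>N#CC/[CH:2]=[CH:4]/[CH:6]=[C:5]=O`. C2 is a ring carbon with one hydrogen and a cyanomethyl group, so the cyano group stands one methylene away from the reacting atoms. C2 is also a stereocentre as drawn on the left, and that centre is gone on the right. C5 is the carbonyl carbon: it carries the oxygen and is bonded to C2 and to C6 in the ring. C4 and C6 each carry one hydrogen and share the ring double bond; C4 is the neighbour of C2, and C6 is the neighbour of C5. The left-hand molecule has a four-membered ring. The right-hand molecule is an open chain with the cyanomethyl group at one end and the carbon-oxygen double bond at the other.

As drawn, from left to right, this step is an electrocyclic ring opening of a cyclobutenone to a vinylketene.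

Note for later: by bond order is meant the Wiberg bond order in the IAO basis. Comparing the two drawings, C5-C2 breaks. C4-C2 rises to a double bond, C6-C4 drops to a single bond, and C5-C6 rises to a double bond. The oxygen stays on C5 on both sides, and the cyano group and its methylene are drawn alike on both sides.

For the energies, one convention: unless something else is named, an energy here is an electronic energy at B3LYP-D3(BJ)/def2-SVP in the gas phase and a barrier is counted from the minimum at the reactant end of the path. The path has a single stage. The bond to read along the path is C5-C2, the one that breaks. Once 1% of the stretch of the path in which the bonds change lies behind, the electronic energy at B3LYP-D3(BJ)/def2-SVP in the gas phase has come to 8.1 kcal/mol above the minimum at the reactant end of the path; C5-C2 measures 1.66 Å (bond order 0.85).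

Where does the transition state lie? The transition state is reached at 57% of the stretch of the path in which the bonds change. How high does it stand? The climb comes out as a 23.9 kcal/mol barrier at B3LYP-D3(BJ)/def2-SVP in the gas phase, in electronic energy, above the minimum at the reactant end of the path. Next to it goes a 26.7 kcal/mol barrier at ωB97M-V/def2-TZVP//B3LYP-D3(BJ)/def2-SVP in the gas phase, in electronic energy, above the minimum at the reactant end of the path.

How far has the bond change come at that saddle point? Judged by how far the bond change has come at the transition state, 55% (under 40% early, over 60% late), the transition state is central; the per cent of the stretch says where it lies on the way, which is another measure. And where does C5-C2 get to the middle of its own change? C5-C2 reaches half of its change at 53% of the stretch of the path in which the bonds change.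

Then the atoms to look at are C5 and C2 once more. Once 73% of the stretch of the path in which the bonds change lies behind, the electronic energy at B3LYP-D3(BJ)/def2-SVP in the gas phase has come to 20.5 kcal/mol above the minimum at the reactant end of the path; C5-C2 measures 2.23 Å (bond order 0.25). The point at 73% of that stretch is not the path's end: its energy stands 26.4 kcal/mol above the minimum at the product end of the path. For the whole step the calculation has a -5.9 kcal/mol reaction energy at B3LYP-D3(BJ)/def2-SVP in the gas phase, in electronic energy, between the minima at the two ends of the path.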